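`N[C:9](N)=[CH:8]C[C:4](=O)[OH:5]`

Look at the two structures with me, and start where the forecaster started. The forecaster thought of C8 as a nucleophilic carbon that could push into the acid carbon C4. It reasoned that the positive character growing on C9 would be steadied by the two amino groups. You can follow the bookkeeping on the drawing yourself. The open chain is `N[C:9](N)=[CH:8]C[C:4](=O)[OH:5]` and what comes out is `N[C:9](N)([OH:5])[C@@H:8]1C[C:4]1=O`. C4-C8 forms, C4-O5 breaks, C9-O5 forms, and the hydroxyl group ends up on the carbon that carries both amino groups. A ring of three carbons closes in the drawn product, with the carbonyl carbon as one of its members.

What did the forecaster make of the energetics? It reasoned that a small ring holding a carbonyl group should be costly, and that the conjugation of the diamino alkene would be lost. The step was therefore expected to run strongly uphill, and the transition state should then lie late on the path. The forecaster argued that closing the ring, breaking a carbon-oxygen single bond and passing the oxygen across all at once should push the barrier up. It thought that the amino groups would take something off that barrier by steadying C9. And the geometry? At such a late point the forecaster expected the new carbon-carbon bond to be advanced, and it expected the oxygen to be bridging toward C9 while detaching from C4.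

Now to the calculation, beginning with the geometry of the saddle point. The four reacting atoms C4, C8, C9 and O5 make up a ring there, and the optimised structure shows a single imaginary frequency of 414i cm-1. Where does the carbon-carbon contact stand? The calculation finds a C4-C8 distance of 1.55 Å at the transition state, to be set beside a C4-C8 distance of 1.47 Å at the product end of the path. On this length, the blind forecast of 2.05 Å for C4-C8 at the transition state was 0.50 Å too long.

What about the oxygen on its way to C9? Here the saddle point has a C9-O5 distance of 1.97 Å. The forecast of 1.95 Å for C9-O5 was 0.02 Å too short, which counts as a hit. For the bond that the oxygen is leaving, the computed structures give a C4-O5 distance of 1.36 Å at the reactant end of the path and a C4-O5 distance of 1.85 Å at the transition state.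

Which motion carries the system over the top? In the mode itself, C4-O5 makes up 51% of the stretching of the three forming and breaking bonds in the imaginary mode, and C9-O5 makes up 46% of the stretching of the three forming and breaking bonds in the imaginary mode. For the carbon-carbon contact, C4-C8 makes up 3% of the stretching of the three forming and breaking bonds in the imaginary mode.

How far has each bond come? You need a convention before you read such figures: charges are IAO charges and bond orders are Wiberg bond orders in the IAO basis, at B3LYP-D3(BJ)/def2-SVP. With that in hand, C4-C8 has made 84% of its change in bond order at the transition state, while C4-O5 has made 60% of its change in bond order. For the bond to C9, C9-O5 has made 38% of its change in bond order. On average the three forming and breaking bonds stand at 61% of their change in bond order. As to the place of the saddle point on the path, the blind forecast that the transition state would be late holds: this is a late transition state.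

You may also ask what the atoms carry. On the migrating oxygen the analysis puts -0.49 e on O5 at the reactant end of the path and -0.66 e on O5 at the transition state. The carbon that receives it has 0.23 e on C9 at the reactant end of the path and 0.39 e on C9 at the transition state.

That leaves the energies, and again a convention comes before them: energies are given in electronic energy at M06-2X/def2-TZVP//B3LYP-D3(BJ)/def2-SVP in the gas phase, unless something else is named, and a barrier is counted from the minimum at the reactant end of the path. How does the product end compare with the open chain? The two minima are linked by a reaction energy of 42.3 kcal/mol in electronic energy between the minima at the two ends of the path at M06-2X/def2-TZVP//B3LYP-D3(BJ)/def2-SVP in the gas phase. And how high is the climb? The saddle point stands for a barrier of 72.2 kcal/mol in electronic energy above the minimum at the reactant end of the path at M06-2X/def2-TZVP//B3LYP-D3(BJ)/def2-SVP in the gas phase. Against that figure, the blind forecast of 48.0 kcal/mol for the barrier in electronic energy above the minimum at the reactant end of the path at M06-2X/def2-TZVP//B3LYP-D3(BJ)/def2-SVP in the gas phase was 24.2 kcal/mol too low.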